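`CCC[C@@H]1C[C@H:5]2[CH:6]=[N:2][C@@H:8]1[N:9]=[N:3]2`

Start with what sits around the two ring carbons that matter, C5 and C8. C8 carries N9 and N2, and the ring carbon next to it carries a propyl group. C5 carries N3 and C6, and its other ring neighbour is a methylene group. Each of these two carbons has one hydrogen of its own. They are the bridgeheads of a bicyclic skeleton with three bridges between them: the azo bridge of N3 and N9, the imine bridge of C6 and N2, and the saturated two-carbon bridge that bears the propyl group. N3 and N9 are joined by a double bond as drawn, and so are C6 and N2. The azo bridge hangs on the rest of the molecule by two single bonds, C5-N3 and N9-C8.

The step as drawn is `CCC[C@@H]1C[C@H:5]2[CH:6]=[N:2][C@@H:8]1[N:9]=[N:3]2>>CCC[C@@H]1C[CH:5]=[CH:6][N:2]=[CH:8]1.[N:3]#[N:9]`.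

The step drawn here, read from left to right, is a retro-Diels-Alder loss of dinitrogen from the bicyclic adduct of an azine and an alkene.

Two bonds break, C5-N3 and N9-C8, and that frees the azo bridge as dinitrogen, with N3-N9 ending as its triple bond. What remains is a six-membered ring carrying the propyl group. In that ring C5-C6 rises to a double bond, C8-N2 rises to a double bond, and N2-C6 drops to a single bond.

What would one expect from the drawing alone? The forecaster reasoned that a very stable triple bond and a conjugated ring would make the loss of dinitrogen strongly exothermic. The transition state should then come early on the path. The forecaster argued that the lone pair on N2 would weaken N9-C8 and would help any radical or cationic character at C8. C5 was thought to be an ordinary allylic-type carbon. N9-C8 should therefore run ahead of C5-N3. Both bonds should still go through a single saddle with no intermediate, so the path would run in one stage. The forecaster reasoned that the conjugation gained and the lone-pair help at C8 would lower the barrier.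

Now to the calculation. What follows is electronic energy at B3LYP-D3(BJ)/def2-SVP in the gas phase wherever nothing else is named, with each barrier counted from the minimum at the reactant end of the path. The bond orders are of Wiberg's kind, in the IAO basis. The thing to watch along the path is the pair of carbon-nitrogen bonds: their lengths, and how much bond order each still has.

26% into the stretch of the path in which the bonds change, the electronic energy at B3LYP-D3(BJ)/def2-SVP in the gas phase stands at 7.8 kcal/mol above the minimum at the reactant end of the path; C5-N3 is 1.85 Å long (bond order 0.57), N9-C8 is 1.77 Å long (0.61).

Where does the transition state lie? The transition state comes at 27% of the stretch of the path in which the bonds change. As for its place on the path, the blind forecast that the transition state would be early holds: judged by how far the bond changes have come, the transition state is early.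

How high is the pass? The calculation finds a 7.7 kcal/mol barrier in electronic energy above the minimum at the reactant end of the path at B3LYP-D3(BJ)/def2-SVP in the gas phase. Beside it stands an 11.2 kcal/mol barrier in electronic energy above the minimum at the reactant end of the path at ωB97M-V/def2-TZVP//B3LYP-D3(BJ)/def2-SVP in the gas phase. For the height, the blind forecast of 27.0 kcal/mol for the barrier in electronic energy above the minimum at the reactant end of the path at B3LYP-D3(BJ)/def2-SVP in the gas phase was 19.3 kcal/mol too high.

How many stages does the path have? The blind forecast that the path would run in one stage holds: the path runs in one stage.

Do the two carbon-nitrogen bonds change together or one after the other? At the transition state, C5-N3 and N9-C8 are about equally far along. C5-N3 is half changed at 33% of the stretch of the path in which the bonds change, and N9-C8 is half changed at 36% of that stretch. The blind forecast that N9-C8 would change before C5-N3 along the path stays open: the calculation does not settle it.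

Now go to the last point of the stretch where these bonds change, and look at the same pair again.

100% into the stretch of the path in which the bonds change, the electronic energy at B3LYP-D3(BJ)/def2-SVP in the gas phase stands at 21.5 kcal/mol below the minimum at the reactant end of the path; C5-N3 is 2.56 Å long (bond order 0.05), N9-C8 is 2.47 Å long (0.05). The point at 100% of that stretch is not the path's end: its energy stands 10.8 kcal/mol above the minimum at the product end of the path. The step has a reaction energy in electronic energy between the minima at the two ends of the path at B3LYP-D3(BJ)/def2-SVP in the gas phase that comes to -32.3 kcal/mol.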